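`N#CC[C:3]#[N+:2][S-:7].C/[CH:8]=[N:9]/c1ccc(Cl)cc1`

A cyanomethyl group sits on C3 of the nitrile sulfide `N#CC[C:3]#[N+:2][S-:7]`, with N2 next to C3 and S7 at the open end of the chain. In the imine `C/[CH:8]=[N:9]/c1ccc(Cl)cc1`, a methyl group and one hydrogen sit on C8, and a para-chlorophenyl group sits on N9. The right side is one molecule, `C[C@@H:8]1[S:7][N:2]=[C:3](CC#N)[N:9]1c1ccc(Cl)cc1`.

The step drawn here, read from left to right, is a 1,3-dipolar cycloaddition of a nitrile sulfide to an imine.

The nitrile sulfide is drawn as an open three-atom chain, with a triple bond between C3 and N2, a formal plus charge on N2 and a formal minus charge on S7. The imine has its double bond between C8 and N9, drawn with the methyl group and the para-chlorophenyl group on opposite sides of it. Two bonds form: C3-N9 joins the carbon end of the chain to the imine nitrogen, and S7-C8 joins the sulfur end to the imine carbon. The product is a five-membered ring of one sulfur, two nitrogens and two carbons. N9-C8 drops to a single bond. C3-N2, triple on the left, is drawn double on the right. Neither molecule loses an atom, and the product carries no formal charges. C8 is drawn with a defined configuration in the product.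

Energies, geometries and harmonic frequencies alike come from B3LYP-D3(BJ)/def2-SVP, gas phase; in this class two molecules become one; each reaction energy is the difference between the separate, relaxed molecules of the two sides: what the product side has, less what the reactant side has. A correction of +3.8 kcal/mol leads from this step's reaction energy of -46.9 kcal/mol in electronic energy to -43.1 kcal/mol with zero-point energy. Joining two molecules into one turns part of their free motion into vibrations; each vibration holds zero-point energy even at absolute zero, and the product side carries more of that energy. Leaving the class aside and counting all 22,029 computed steps in which two molecules become one, none larger than 28 non-hydrogen atoms, the correction has a median of +4.5 kcal/mol, and four in five lie between +3.4 kcal/mol and +5.6 kcal/mol; where no class is known, add 4.5 kcal/mol to the electronic reaction energy and keep a margin of 1.1 kcal/mol. That count is mostly of cycloadditions, though, and a whole class of any kind can lie outside its margin. Within the class, over 69 counted steps, the correction has its median at +3.9 kcal/mol; +3.4 kcal/mol to +4.7 kcal/mol holds four of five; this step's own correction lies inside that range. To estimate the reaction energy with zero-point energy of a further step of this class, add 3.9 kcal/mol to its electronic reaction energy and allow 0.8 kcal/mol (how far that range reaches from its median); what the margin covers is the correction's spread, not the error of a reaction energy. For this step the count of molecules alone leads to -42.4 kcal/mol, the calculation to -43.1 kcal/mol: a gap of 0.7 kcal/mol, inside the count's margin of 1.1 kcal/mol. The class's rule on this step: -46.9 kcal/mol plus 3.9 kcal/mol gives -43.0 kcal/mol, 0.1 kcal/mol from the computed -43.1 kcal/mol, inside the class's margin of 0.8 kcal/mol; here the class's rule comes nearer.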